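What sits on and next to the reacting atoms? In `CC(C)(C)[C@@H:3]1[CH2:1][N:7](C)[C:4]1=O>>C[N:7]=[C:4]=O.CC(C)(C)[CH:3]=[CH2:1]`, a tert-butyl group stands on C3, a methyl group on N7 and a doubly bonded oxygen on C4, and C1 is a methylene carbon.

The step drawn here, read from left to right, is a [2+2] cycloreversion of a beta-lactam to an alkene and an isocyanate.

What is each molecule? On the left stands one molecule, `C[N:7]1[CH2:1][C@@H:3](C(C)(C)C)[C:4]1=O`, with a ring of four members and one stereocentre. The ring runs C3, C1, N7, C4 and back to C3. On the right stand two separate molecules: the isocyanate `CN=C=O` and the alkene `C=CC(C)(C)C`.

Which bonds are gone? C3-C4 breaks, and C1-N7 breaks. These two ring bonds share no atom, so the ring comes apart into two fragments of two ring atoms each.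

Which bonds are new? No pair of atoms is newly joined on the product side. In the alkene, C3-C1 rises to a double bond. In the isocyanate, N7-C4 rises to a double bond.

What has become of each reacting atom? C3 is the stereocentre of the reactant; in the alkene it is a doubly bonded carbon with one hydrogen and the tert-butyl group, and the product side has no stereocentre. C1 is the methylene end of the alkene. C4 is the carbonyl carbon of the ring on the left and the middle carbon of the isocyanate on the right.

Geometries, harmonic frequencies and energies are all computed at B3LYP-D3(BJ)/def2-SVP in the gas phase; both reaction energies are taken between the separate, relaxed molecules of the two sides, the reactant side's energy being taken off the product side's; the class is one in which one molecule becomes two; free energies are for ideal gases at 298.15 K, each species at 1 atm. A correction of -17.6 kcal/mol leads from this step's reaction energy of 20.4 kcal/mol in electronic energy to 2.8 kcal/mol in free energy. The entropy term alone comes to -14.8 kcal/mol: two molecules move and turn freely where one did, and what was vibration is now free motion; beside the entropy term stands -2.8 kcal/mol of zero-point energy and thermal enthalpy.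

Taking every class together, over 8,144 computed steps in which one molecule becomes two, none larger than 24 non-hydrogen atoms, the correction has a median of -15.1 kcal/mol, and four in five lie between -17.1 kcal/mol and -13.3 kcal/mol; for a similar step of a class not counted here: take 15.1 kcal/mol off its electronic reaction energy; margin 2.0 kcal/mol. The margin is too narrow for some kinds of splitting, though, which take off about 18 kcal/mol.

For the 46 steps counted in this class alone the correction has a median of -16.8 kcal/mol and spans -17.9 kcal/mol to -16.2 kcal/mol in four cases of five; this step lies inside that range. For a further step of the class: take 16.8 kcal/mol off its electronic reaction energy to obtain the one in free energy; margin 1.1 kcal/mol (how far that range reaches from its median); the margins told here describe the correction's spread, not the reaction energy's accuracy.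

This step by the coarser rule: 5.3 kcal/mol, against 2.8 kcal/mol from the calculation, a gap of 2.5 kcal/mol, outside that rule's margin of 2.0 kcal/mol. Worked with the class's median, 20.4 kcal/mol less 16.8 kcal/mol comes to 3.6 kcal/mol, 0.8 kcal/mol from the computed 2.8 kcal/mol, inside the class's margin of 1.1 kcal/mol; on this step the class's rule is the closer of the two.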